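`C1CC1[C:7]([CH:3]=[CH2:6])=[O:9].C1C[CH:5]=[CH:2]1`

Which bonds have to be made and broken between C6, C2, O9 and C5? The reaction as drawn is `C1CC1[C:7]([CH:3]=[CH2:6])=[O:9].C1C[CH:5]=[CH:2]1>>C1CC1[C:7]1=[CH:3][CH2:6][C@H:2]2CC[C@H:5]2[O:9]1`.

As drawn, from left to right, this step is a hetero-Diels-Alder reaction of a heterodiene with an alkene.

What stands on the left? The ketone `[CH2:6]=[CH:3][C:7](=[O:9])C1CC1` has its carbonyl carbon C7 joined to O9, to a cyclopropyl ring and to a vinyl group, with C3 as the inner vinyl carbon and C6 as the methylene end. The heterodiene runs O9, C7, C3, C6. The alkene `[CH:5]1=[CH:2]CC1` is cyclobutene, a four-membered ring with C2 and C5 as its doubly bonded carbons and two methylene groups as its other members.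

Which bonds are new? C6-C2 forms, and O9-C5 forms.

Which bonds are gone? As drawn, no pair of atoms comes apart. C7-O9 drops to a single bond, C6-C3 drops to a single bond, C2-C5 drops to a single bond, and C3-C7 rises to a double bond.

What stands on the right? The product `[CH:3]1=[C:7](C2CC2)[O:9][C@@H:5]2CC[C@@H:2]2[CH2:6]1` has a six-membered ring of O9, C7, C3, C6, C2 and C5, and C2 and C5 also belong to the four-membered ring. C7 bears the cyclopropyl ring and no hydrogen, C3, C2 and C5 bear one hydrogen each, and C6 bears two.

Both levels are run on one set of geometries, from B3LYP-D3(BJ)/def2-SVP; each reaction energy is taken between the separate, relaxed molecules of the two sides; all energies are electronic energies in the gas phase.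

This step's reaction energy is -27.1 kcal/mol at B3LYP/def2-SVP and -34.6 kcal/mol at B3LYP-D3(BJ)/def2-SVP: a shift of -7.5 kcal/mol.

Over 174 counted steps of this class, the median shift is -6.8 kcal/mol and eight of ten fall between -8.8 kcal/mol and -5.6 kcal/mol; among those counted, this step lies inside that span.

On a further step of the class, the reaction energy at B3LYP-D3(BJ)/def2-SVP is estimated as the one at B3LYP/def2-SVP less 6.8 kcal/mol, usually to within 2.0 kcal/mol (how far the span above reaches from its median); the margin tells how well the one level can stand in for the other in this class, not how accurate either is.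

Worked on this step, -27.1 kcal/mol less 6.8 kcal/mol makes -33.9 kcal/mol, against -34.6 kcal/mol at B3LYP-D3(BJ)/def2-SVP; the difference, 0.7 kcal/mol, is inside the margin.

How often such an estimate holds was counted on some computed cases of the class; for further cases it may hold less often.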